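`FC=[C:7]=[O:8].CC(C)[C:2](C)=[C:3]=O`

On one ketene, the carbon next to C7 carries a fluorine and a hydrogen. On the other, C2 itself carries a methyl and an isopropyl group and stands next to C3, which holds the second ketene oxygen. The step as drawn is `FC=[C:7]=[O:8].CC(C)[C:2](C)=[C:3]=O>>CC(C)[C@@:2]1(C)/[C:7](=C/F)[O:8][C:3]1=O`. As drawn, from left to right, this step is a [2+2] cycloaddition of two ketenes to a 4-alkylidene beta-lactone (the diketene type). C2-C7 forms and C3-O8 forms, while C2-C3 and C7-O8 each drop to a single bond. C7 keeps its double bond to the carbon bearing fluorine, and C3 keeps its carbonyl oxygen. The product holds a four-membered ring of three carbons and one oxygen.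

How high is the climb between these two ends? From which starting point is that climb reckoned, and how does the figure move when the method or the surrounding medium changes? For all that comes next, energies are given in electronic energy at ωB97M-V/def2-TZVP//B3LYP-D3(BJ)/def2-SVP in the gas phase, unless something else is named, and a barrier is counted from the separated molecules. The saddle point of this step stands at a barrier in electronic energy above the separated molecules at ωB97M-V/def2-TZVP//B3LYP-D3(BJ)/def2-SVP in the gas phase that comes to 6.9 kcal/mol.

The two partners offer a second possible zero: the minimum that they form with each other at the reactant end of the path. One saddle point then carries a second number, a barrier in electronic energy above the complex of the two partners at ωB97M-V/def2-TZVP//B3LYP-D3(BJ)/def2-SVP in the gas phase that comes to 10.8 kcal/mol. The gap between the two zeros also has a figure of its own at the level of the geometries. Counted from the complex of the two partners the barrier in electronic energy at B3LYP-D3(BJ)/def2-SVP in the gas phase is 6.1 kcal/mol higher than counted from the separated molecules. Keep basis-set superposition in mind: with a double-zeta basis, partners that sit close use each other's basis functions, so the complex and the saddle point both come out a few kcal/mol too low relative to the separated molecules.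

The structures can stay as they are while the method for the energy changes. What happens to the number then? In the calculation, with the saddle point and the minima on both sides kept as optimised at B3LYP-D3(BJ)/def2-SVP, the barrier in electronic energy above the separated molecules in the gas phase comes to 6.0 kcal/mol at B3LYP-D3(BJ)/def2-SVP, 7.5 kcal/mol at M06-2X/def2-TZVP, 3.3 kcal/mol at PBE0-D3(BJ)/def2-TZVP, 7.0 kcal/mol at ωB97X-D/def2-SVP and 6.9 kcal/mol at ωB97M-V/def2-TZVP. Each of these levels can be set beside the level of the geometries. Set against B3LYP-D3(BJ)/def2-SVP, M06-2X/def2-TZVP//B3LYP-D3(BJ)/def2-SVP raises the barrier, counted from the separated molecules, by 1.5 kcal/mol, both in electronic energy in the gas phase. In the second comparison, set against B3LYP-D3(BJ)/def2-SVP, PBE0-D3(BJ)/def2-TZVP//B3LYP-D3(BJ)/def2-SVP lowers the barrier, counted from the separated molecules, by 2.7 kcal/mol, both in electronic energy in the gas phase. In the third, set against B3LYP-D3(BJ)/def2-SVP, ωB97X-D/def2-SVP//B3LYP-D3(BJ)/def2-SVP moves the barrier, counted from the separated molecules, by 1.0 kcal/mol, which counts as about the same, both in electronic energy in the gas phase.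

The surrounding medium comes last, with two continuum models for each of two solvents. For one solvent, going from the gas phase to a conductor-like polarizable continuum model of toluene at B3LYP-D3(BJ)/def2-SVP, in electronic energy, lowers the barrier, counted from the separated molecules, by 3.7 kcal/mol, and going from the gas phase to the SMD (solvation model based on density) continuum model of toluene at B3LYP-D3(BJ)/def2-SVP, in electronic energy, lowers the barrier, counted from the separated molecules, by 2.7 kcal/mol. For the other, going from the gas phase to a conductor-like polarizable continuum model of acetonitrile at B3LYP-D3(BJ)/def2-SVP, in electronic energy, lowers the barrier, counted from the separated molecules, by 7.2 kcal/mol, and going from the gas phase to the SMD (solvation model based on density) continuum model of acetonitrile at B3LYP-D3(BJ)/def2-SVP, in electronic energy, lowers the barrier, counted from the separated molecules, by 7.0 kcal/mol.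

There remains the place where the step leads, the ring product. The step closes with a reaction energy in electronic energy between the minima at the two ends of the path at ωB97M-V/def2-TZVP//B3LYP-D3(BJ)/def2-SVP in the gas phase that comes to -39.9 kcal/mol. Beside it stands a reaction energy in electronic energy between the minima at the two ends of the path at B3LYP-D3(BJ)/def2-SVP in the gas phase that comes to -36.8 kcal/mol.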